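The forecaster could see the drawn structures and the bonds that change, and it could see no number from the calculation. The step as drawn is `COc1c[c:5](-c2nnc([S@+]([O-])Cc3cccc([N+](=O)[O-])c3)s2)[cH:6][c:1](OC)c1OC.[CH3:2]>>COC1=C(OC)[C:1](OC)[C@H:6]([CH3:2])[C:5](c2nnc([S@+]([O-])Cc3cccc([N+](=O)[O-])c3)s2)=C1`. The drawing shows an attack of a small carbon radical on a ring carbon of a six-membered aromatic ring. The methyl carbon C2 joins C6, a ring carbon that bears one hydrogen. C6 lies between C1, which bears a methoxy group, and C5, which bears a five-membered ring with two nitrogens and one sulfur. One bond forms, C6-C2, and in the product as drawn C1-C6 and C6-C5 each drop to a single bond.

The forecaster pictured a single early approach of the methyl carbon to C6. It reasoned that the developing spin would be shared over C5, C1 and the ring carbon para to C6. The forecaster expected the electron-poor ring on C5 to delocalize that spin and to suit a mildly nucleophilic methyl radical. The forecaster judged that the methoxy groups should add stabilization through their lone pairs. It thought their donation should also slightly oppose a nucleophilic radical. The forecaster concluded that the electronic barrier should lie somewhat under that of plain benzene. The forecaster reasoned that joining two molecules should carry an entropy penalty in the free energy. It expected that penalty to be only partly offset by new soft modes and, mistakenly, by the zero-point change, which in such an addition raises the barrier. The forecaster reasoned that this penalty should bring the electronic barrier up to its free energy barrier. The forecaster expected the forming bond to remain long at the saddle point, since the addition should be exothermic in enthalpy and the transition state early. It expected a slightly longer bond than for benzene because it judged this position activated.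

For what follows, the zero is the separated molecules, with gas-phase free energy (low modes treated after Grimme, 1 atm and 298 K). The origin of energies and coordinates is OrbMol v2, which is a neural network potential. The step carries a barrier that comes to 17.3 kcal/mol. The blind guess of 16.5 kcal/mol for the barrier lies 0.8 kcal/mol under the calculated value. The balance of the whole step is a reaction energy of -7.2 kcal/mol between the separated, relaxed molecules of both sides. The path started from a single starting conformer.

Turning to the geometry, the ring bond toward the methoxy-bearing carbon shows C1-C6 measuring 1.39 Å at the start of the path, a C1-C6 distance of 1.42 Å at the saddle point and a C1-C6 distance of 1.50 Å at the path's end. Its partner on the other side of the attacked carbon shows C6-C5 at 1.39 Å at the reactant end of the path, a C6-C5 distance of 1.41 Å in the transition state and a C6-C5 distance of 1.50 Å at the path's end. The new bond comes out with C6-C2 measuring 1.55 Å at the product end and a C6-C2 distance of 2.23 Å at the saddle point. The forecast of 2.31 Å for C6-C2 is 0.08 Å longer than the calculated value. The potential was built to copy ωB97M-V in def2-TZVPD. A fit to DFT on similar steps raised the energy of the separated reactants by four tenths of a kcal/mol.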